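What do the two sides of this step show, atom by atom?

Start with the groups around the reacting atoms in the drawing: `CCOC(=O)[CH2:6][C:5](C)(C)[Se@:8](C)=[O:9]>>CCOC(=O)[CH:6]=[C:5](C)C.C[Se:8][OH:9]`. As drawn, from left to right, this step is a selenoxide syn elimination.

On the left stands one molecule, an ethyl ester. Its carbonyl carbon is bonded to C6, a methylene carbon that carries H6 and one further hydrogen. C6 is bonded to C5, and C5 bears two methyl groups and Se8. Se8 bears a methyl group and the doubly bonded oxygen O9, and its configuration is specified in the drawing. On the right stand two molecules. One is an ethyl ester with an alkene in its chain: C6 bears the ester group and one hydrogen, and C5 bears the two methyl groups. The other is a small selenium compound in which Se8 holds a methyl group and O9, and O9 holds the former H6. One bond is new on the product side, H6-O9. Two are gone, H6-C6 and C5-Se8. C6-C5 rises to a double bond. The selenium-oxygen bond is drawn double on the left and single on the right.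

A reaction energy is the difference between the separate, relaxed molecules of the two sides; electronic energies in the gas phase are used throughout; one set of geometries, optimised at B3LYP-D3(BJ)/def2-SVP, serves both levels. From M06-2X/def2-TZVP to ωB97M-V/def2-TZVP this step's reaction energy goes from -2.0 kcal/mol to -1.1 kcal/mol; the shift is +0.9 kcal/mol. In this class, with 99 steps counted, the median shift is +1.0 kcal/mol, with eight of ten between +0.6 kcal/mol and +1.4 kcal/mol; this step is among those counted and lies inside that span. On a further step of the class, add 1.0 kcal/mol to its reaction energy at M06-2X/def2-TZVP to estimate the one at ωB97M-V/def2-TZVP, give or take 0.4 kcal/mol (how far the span above reaches from its median); that margin is on the change of level alone. Applied to this step, the rule turns -2.0 kcal/mol into -1.0 kcal/mol (plus 1.0 kcal/mol); the calculation at ωB97M-V/def2-TZVP has -1.1 kcal/mol, a gap of 0.1 kcal/mol, inside the margin.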